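What does the transition state of this step look like, and how high is its barrier? The step is drawn as `C(c1cn(c([nH]c1=O)=O)[C@@H]1O[C@]([C@@H]([OH:6])C1)(C#C)CO)C.c1cc(N(C)C)cc[n+:9]1[C:2](=O)C.C(C)([O-:7])=O>>OC[C@@]1([C@H](C[C@@H](O1)n1cc(CC)c([nH]c1=O)=O)[O:6][C:2](C)=O)C#C.[OH:7]C(C)=O.c1c(N(C)C)cc[n:9]c1`. The drawing shows an acyl transfer from an acyl pyridinium ion to an alcohol, with a carboxylate taking the proton.

Three species meet here: a neutral alcohol, a cation and an anion. The substrate has a five-membered ring with one oxygen in it. A hydroxymethyl group and an ethynyl group both stand on one ring carbon. The reacting hydroxyl group, O6 with H6, stands on the neighbouring ring carbon. The hydroxyl group of the hydroxymethyl group is unchanged in the product as drawn. A six-membered ring with an ethyl group and two carbonyl groups is bonded through a ring nitrogen to the other ring carbon next to the ring oxygen, and its bonds are the same on both sides. In the acetyl dimethylaminopyridinium, C2 is the carbonyl carbon of the acetyl group and carries a methyl group; it is bonded to N9, the ring nitrogen with the formal positive charge. The dimethylamino group stands on the ring carbon opposite N9. The acetate brings O7, with the formal negative charge.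

O6-C2 forms and H6-O7 forms; C2-N9 breaks and O6-H6 breaks. How close are O6 and C2 at the saddle? How much bond order do C2-N9 and O6-H6 keep there? Does H6 stand nearer O6 or O7?

The Wiberg bond orders stem from GFN2-xTB. For the bonds that break, the reactant picture has C2-N9 of length 1.47 Å at the path's reactant end and an O6-H6 distance of 1.00 Å at the path's start. The saddle point has O6-C2 measuring 1.95 Å and H6-O7 at 1.18 Å and C2-N9 at 1.54 Å and O6-H6 at 1.22 Å. What are the bond orders in that same structure? The forming bonds show O6-C2 with a bond order of 0.31 and H6-O7 with a bond order of 0.46. The breaking bonds show C2-N9 with a bond order of 0.81 and O6-H6 with a bond order of 0.36.

In the products, O6 is bonded to C2 in an ester group, the former H6 is bonded to O7 in the acetic acid, and N9 is a neutral ring nitrogen. For the new bonds, the optimised product has an O6-C2 distance of 1.37 Å at the product end and an H6-O7 distance of 0.98 Å at the end of the path.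

How high, then, is the barrier for these three partners, and how do the two sides compare in energy? Barriers are counted from the path's first minimum, as gas-phase electronic energy; at the reactant end the molecules form one complex. The source of both geometries and energies is OrbMol v2 (a neural network potential). The potential was trained to match ωB97M-V/def2-TZVPD. A small network taught on similar steps at the potential's target DFT level corrected each electronic energy. The computation gives a barrier that comes to 14.0 kcal/mol. Across the step, the computed result is a reaction energy of -11.7 kcal/mol between the two end minima, with the products together as one complex. The start is one located arrangement of the partners, in one conformer, which need not be the lowest. Zero-point energy is left out of the electronic energies, and a hydrogen moves in this step. The drawing leaves out a hydrogen bond from a hydroxyl hydrogen that stays on its atom to O7, present at all three points. At the end of this path the pyridine has left the carbon; a shallow tetrahedral adduct on the way is not ruled out at the reference level.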